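What sits on the reacting atoms in `CC(=O)[N-:9]/[N+:5](C)=[N:6]/C.C/[CH:1]=[CH:7]/C>>CC(=O)[N:9]1[N:5](C)[N:6](C)[C@H:1](C)[C@H:7]1C`? N9 carries the acetyl group and a formal negative charge. N5 carries a methyl group and the formal positive charge, and N6 carries a methyl group. C1 and C7 each carry one methyl group and one hydrogen, and a double bond joins them.

As drawn, from left to right, this step is a 1,3-dipolar cycloaddition of an azimine to an alkene.

Two bonds form, N6-C1 and N9-C7. C1-C7 drops to a single bond, and N6-N5 drops to a single bond. The product holds a five-membered ring.

How high should the climb be? The forecaster reasoned that the acetyl group would stabilise the dipole through amide-type delocalisation. It reasoned that N9 would then be a less eager nucleophilic end, which would raise the barrier. The methyl groups on the alkene should help slightly at N6, but the forecaster judged that help too small to make up for the lost conjugation.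

And how much energy should the step release? Two new sigma bonds would replace one pi bond and a weak dipole, and that trade should run downhill. The forecaster reasoned that three adjacent nitrogens in the ring would give some of that gain back.

Which energy is meant, and counted from where? Unless something else is named, an energy here is an electronic energy at ωB97M-V/def2-TZVP on geometries from B3LYP-D3(BJ)/def2-SVP in the gas phase, and a barrier is counted from the separated molecules.

How high is the saddle point, then? The calculation finds a barrier in electronic energy above the separated molecules at ωB97M-V/def2-TZVP//B3LYP-D3(BJ)/def2-SVP in the gas phase that comes to 15.4 kcal/mol. The blind forecast of 13.0 kcal/mol for the barrier in electronic energy above the separated molecules at ωB97M-V/def2-TZVP//B3LYP-D3(BJ)/def2-SVP in the gas phase lies 2.4 kcal/mol under the calculated value.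

Can that figure stand once the nuclei vibrate? The next entry is a barrier in electronic energy with zero-point energy above the separated molecules at ωB97M-V/def2-TZVP//B3LYP-D3(BJ)/def2-SVP in the gas phase that comes to 17.3 kcal/mol. Enthalpy offers a barrier in enthalpy above the separated molecules at ωB97M-V/def2-TZVP//B3LYP-D3(BJ)/def2-SVP in the gas phase that comes to 16.3 kcal/mol.

What does the step cost as free energy? Here the answer is a barrier in free energy (harmonic, 1 atm) above the separated molecules at ωB97M-V/def2-TZVP//B3LYP-D3(BJ)/def2-SVP in the gas phase that comes to 30.9 kcal/mol. Going from electronic energy to free energy (harmonic, 1 atm) at B3LYP-D3(BJ)/def2-SVP in the gas phase raises the barrier, counted from the separated molecules, by 15.5 kcal/mol.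

The soft vibrations deserve a second look. The treatment of low modes after Grimme gives each vibration an entropy between that of a harmonic oscillator and that of a free rotor, closer to the rotor the softer the vibration, while zero-point energy and enthalpy stay harmonic. That treatment yields a barrier in free energy (low modes after Grimme, 1 atm) above the separated molecules at ωB97M-V/def2-TZVP//B3LYP-D3(BJ)/def2-SVP in the gas phase that comes to 30.8 kcal/mol.

One choice remains, the standard state. The harmonic treatment now gives a barrier in free energy (harmonic, 1 M) above the separated molecules at ωB97M-V/def2-TZVP//B3LYP-D3(BJ)/def2-SVP in the gas phase that comes to 29.1 kcal/mol. The low-mode treatment gives a barrier in free energy (low modes after Grimme, 1 M) above the separated molecules at ωB97M-V/def2-TZVP//B3LYP-D3(BJ)/def2-SVP in the gas phase that comes to 28.9 kcal/mol.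

Where does the step lead? The path closes with a -26.9 kcal/mol reaction energy in electronic energy between the minima at the two ends of the path at B3LYP-D3(BJ)/def2-SVP in the gas phase. Next comes a -30.2 kcal/mol reaction energy in electronic energy between the minima at the two ends of the path at ωB97M-V/def2-TZVP//B3LYP-D3(BJ)/def2-SVP in the gas phase. The final figure is a -46.1 kcal/mol reaction energy in electronic energy between the separate, relaxed molecules of the two sides at ωB97M-V/def2-TZVP//B3LYP-D3(BJ)/def2-SVP in the gas phase. The blind forecast of -30.0 kcal/mol for the reaction energy in electronic energy between the separate, relaxed molecules of the two sides at ωB97M-V/def2-TZVP//B3LYP-D3(BJ)/def2-SVP in the gas phase lies 16.1 kcal/mol over the calculated value.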